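Which groups sit on and next to the reacting atoms of this step? The reaction as drawn is `CC(C)/[C:5](=[C:3](\C)[O:7][C:1](C)=O)[C:6](C(F)(F)F)=[O:2]>>CC(C)/[C:5]([C:3](C)=[O:7])=[C:6](\C(F)(F)F)[O:2][C:1](C)=O`.

The step drawn here, read from left to right, is a 1,5-shift of an acyl group between the two oxygens of an enol ester of a 1,3-dicarbonyl compound.

What does the reactant carry at each of these atoms? C3 and C5 share the carbon-carbon double bond of the enol. C3 bears a methyl group and O7, and C5 bears an isopropyl group and C6. C6 is a carbonyl carbon: it bears a trifluoromethyl group and is double-bonded to O2. O7 carries the acetyl group, whose carbonyl carbon is C1. Beyond O7, C1 bears a methyl group and its own carbonyl oxygen, and neither of these bonds is among those that change.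

Which bonds to the acetyl group change? One bond forms and one breaks, both at C1. The new bond O2-C1 forms. The bond O7-C1 breaks.

What happens along the chain that links the two oxygens, O7, C3, C5, C6 and O2? All four of its bonds change as drawn. C3-O7 rises to a double bond. C5-C3 drops to a single bond. C6-C5 rises to a double bond. O2-C6 drops to a single bond.

What is new in the product? The enol ester now stands at C6, which bears the trifluoromethyl group and the acetylated oxygen O2. C3 is now the carbonyl carbon of a methyl ketone, and the isopropyl group remains on C5.

Electronic energies in the gas phase, barriers from the reactant at its lowest located minimum; both levels on geometries from B3LYP-D3(BJ)/def2-SVP.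

From M06-2X/def2-TZVP to ωB97M-V/def2-TZVP this step's barrier goes from 20.3 kcal/mol to 18.0 kcal/mol: by -2.3 kcal/mol.

The class's own record, 160 steps computed alike: a median move of -2.1 kcal/mol, eight of ten from -2.6 kcal/mol to -1.7 kcal/mol: this step lies inside that span.

Add the class's median to a barrier at M06-2X/def2-TZVP: in eight of ten or more of these steps the sum lay within 0.5 kcal/mol of the barrier at ωB97M-V/def2-TZVP; on a next step of the class allow for as much.

For this step the sum is 18.2 kcal/mol and the barrier at ωB97M-V/def2-TZVP 18.0 kcal/mol: 0.2 kcal/mol apart, within the allowance.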